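The forecaster could see the two drawn structures, the list of bonds that change, and the method and medium of the calculation; it could see no energy, no length and no bond order. The reactant is `C=[C:1]=[C:3](C)[C:4](N)(O)[CH:8]=O` and the product is `C=[C:1]([CH:8]=O)/[C:3](C)=[C:4](/N)O`. In the reactant the formyl carbon C8 is bonded to C4, the carbon that bears the amino and hydroxyl groups. C4 is bonded to C3, which bears the methyl group, and C3 is doubly bonded to C1, the middle carbon of the allene. In the product C8 is bonded to C1. C4-C8 breaks and C1-C8 forms. C3-C1 drops to a single bond and C4-C3 rises to a double bond. The four reacting atoms C1, C3, C4 and C8 form a ring at the transition state.

From these structures the forecaster reasoned toward a barrier as follows. It reasoned that a shift of a carbon group through a four-membered arrangement would normally be costly. The forecaster argued that a formyl group should migrate more easily than an alkyl group, because its carbonyl unit could take part and spread charge. The amino and hydroxyl groups on C4 were expected to weaken the breaking bond and to support positive character at C4. The forecaster judged that the product should be much more stable than the reactant, since a cumulated system would give way to a conjugated one. It concluded that this gain in stability should pull the barrier below the range it thought usual for unassisted shifts of this kind. On geometry, the forecaster pictured the formyl carbon bridging C1 and C4, so that both partial bonds should be long and alike. It expected the breaking bond to be somewhat the shorter of the two. The forecaster concluded that the transition state should be central.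

The geometry of the saddle point comes before the energies. The calculation gives 1.83 Å for C4-C8 and 1.89 Å for C1-C8 at the transition state. On the comparison of the two: C4-C8 at the transition state, 1.83 Å, is shorter than C1-C8, 1.89 Å. A word on definitions is needed next: bond orders are Wiberg bond orders in the IAO basis and charges are IAO charges, at B3LYP-D3(BJ)/def2-SVP on the data set's geometries. The calculation gives C4-C8 with a bond order of 0.50 at the transition state and C1-C8 with a bond order of 0.49. On each bond's share of its change: C4-C8 has made 45% of its change in bond order, and C1-C8 has made 47% of its change in bond order. On the two set side by side: at the transition state, C1-C8 and C4-C8 are about equally far along. The other two bonds of the ring appear as C3-C1 with a bond order of 1.23 at the transition state and C4-C3 with a bond order of 1.10. The charges found there are 0.29 e on C4, 0.19 e on C8 and -0.07 e on C1.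

For the energies a convention applies: barriers are counted from the reactant as the data set optimised it on its own; unless something else is named they are given in electronic energy, in the gas phase, at B3LYP-D3/TZVP. The RGD1 data set reports no path followed from this saddle point at a DFT level; it assigned the saddle point to this reaction with a trained classifier; the energies, at B3LYP-D3/TZVP, are the set's own, and the bond orders and charges are ours, at B3LYP-D3(BJ)/def2-SVP on the set's geometries. The data set lists this step in the opposite direction: the side told here as the reactant is the one that it lists as the product, and the barrier told here is counted from the data set's own energies of the saddle point and of that side. What is shown is thus tied to that assignment. The calculation gives a 48.7 kcal/mol barrier in electronic energy at B3LYP-D3/TZVP in the gas phase (above the reactant as the data set optimised it on its own). For the balance of the two sides it gives a reaction energy of -27.5 kcal/mol in electronic energy at B3LYP-D3/TZVP in the gas phase (between the molecules of the two sides, each as the data set optimised it on its own). For the back reaction it gives a 76.2 kcal/mol reverse barrier in electronic energy at B3LYP-D3/TZVP in the gas phase (above the product as the data set optimised it on its own).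

The verdicts can now be taken item by item. On the barrier: the blind forecast of 32.0 kcal/mol for the barrier in electronic energy at B3LYP-D3/TZVP in the gas phase (above the reactant as the data set optimised it on its own) lies 16.7 kcal/mol under the calculated value. On the breaking bond: the blind forecast of 2.10 Å for C4-C8 at the transition state is 0.27 Å longer than the calculated value. On the forming bond: the forecast of 2.20 Å for C1-C8 is 0.31 Å longer than the calculated value. On the position of the transition state: the blind forecast that the transition state would be central holds: this is a central transition state.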